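The question is how high the barrier of the step `O=[N+]([O-])c1cccc(-c2cnc[c:2]([N:4]=[N+:9]=[N-:5])[n:6]2)c1>>O=[N+]([O-])c1cccc(-c2cnc[c:2]3[n:4][n:9][n:5][n:6]23)c1` stands and what its transition state looks like. As drawn, from left to right, this step is an azide-tetrazole ring closure.

The forecaster could see the structures, the bonds that change, the level, the medium and what was asked, and it could see no number of the calculation. The structures show the following. The reactant has a six-membered ring with two ring nitrogens, and N6 is one of them. C2 stands next to N6 and bears the azide group, with N4 on C2, N9 in the middle and N5 at the free end. The other carbon next to N6 bears a phenyl ring with a nitro group. The azide group carries formal charges, plus on N9 and minus on N5. One bond forms, N6-N5, and it closes a five-membered ring of C2, N4, N9, N5 and N6. This new ring shares C2 and N6 with the six-membered ring, and the product carries no formal charge on these atoms.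

The forecaster pictured N6 swinging its lone pair onto N5. It expected the azide to bend from its near-linear arrangement toward the ring. The forecaster judged that the barrier would come mainly from two costs. One would be the bending of the azide. The other would be the partial loss of delocalization in the six-membered ring before the new ring could pay it back. The forecaster argued that the substituents would work against the closure. The second ring nitrogen should make N6 a weaker donor. The nitrophenyl group should pull further electron density away from N6. Conjugation of the azide into the ring should also stiffen it somewhat. These effects were expected to push the barrier up. The forecaster guessed a single figure for the barrier in electronic energy. The forecaster reasoned that a roughly balanced reaction would put the transition state near the middle of the path. The forecaster expected N6 and N5 to have drawn closer by then, and it expected the new bond to be still stretched beyond its final length. The forecaster guessed a single value for that distance.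

For the answer, unless the sentence names something else, read every energy as electronic energy at ωB97M-V/def2-TZVP on geometries from B3LYP-D3(BJ)/def2-SVP in the gas phase and every barrier as measured from the reactant at its lowest located minimum. The effect of a surrounding continuum comes first. The barrier, counted from the reactant at its lowest located minimum, moves by 0.5 kcal/mol on the way from the gas phase into a conductor-like polarizable continuum model of toluene, at B3LYP-D3(BJ)/def2-SVP, in electronic energy: the two values count as about the same, and the barrier, counted from the reactant at its lowest located minimum, falls by 1.2 kcal/mol on the way from the gas phase into the SMD (solvation model based on density) continuum model of toluene, at B3LYP-D3(BJ)/def2-SVP, in electronic energy. The barrier, counted from the reactant at its lowest located minimum, moves by 1.0 kcal/mol on the way from the gas phase into a conductor-like polarizable continuum model of acetonitrile, at B3LYP-D3(BJ)/def2-SVP, in electronic energy: the two values count as about the same, and the barrier, counted from the reactant at its lowest located minimum, falls by 1.9 kcal/mol on the way from the gas phase into the SMD (solvation model based on density) continuum model of acetonitrile, at B3LYP-D3(BJ)/def2-SVP, in electronic energy.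

How high is the barrier itself? The barrier in electronic energy above the reactant at its lowest located minimum in the gas phase, always with the saddle point and the minima on both sides as optimised at B3LYP-D3(BJ)/def2-SVP, comes to 22.1 kcal/mol at B3LYP-D3(BJ)/def2-SVP, 23.4 kcal/mol at M06-2X/6-311+G(d,p), 24.6 kcal/mol at M06-2X/def2-TZVP, 23.8 kcal/mol at ωB97X-D/def2-SVP and 21.3 kcal/mol at ωB97M-V/def2-TZVP. Set against that last value, the blind forecast of 24.0 kcal/mol for the barrier in electronic energy above the reactant at its lowest located minimum at ωB97M-V/def2-TZVP//B3LYP-D3(BJ)/def2-SVP in the gas phase turned out 2.7 kcal/mol too high. Across the whole step the calculation gives a -0.8 kcal/mol reaction energy between the reactant and the product, each at its lowest located minimum, in electronic energy at ωB97M-V/def2-TZVP//B3LYP-D3(BJ)/def2-SVP in the gas phase.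

Now the geometry. The optimised saddle point has N6-N5 measuring 1.92 Å at the transition state. For this distance, the forecast of 2.00 Å for N6-N5 turned out 0.08 Å too long, which counts as a hit. The path then ends with N6-N5 measuring 1.35 Å at the product end of the path.

The bond orders are of Wiberg's kind, in the IAO basis and the charges are IAO charges, at B3LYP-D3(BJ)/def2-SVP. The saddle point shows a bond order of 0.51 for N6-N5 at the transition state, a bond order of 1.22 for C2-N4 and a bond order of 2.04 for N9-N5. N6-N5 stands at 41% of its change in bond order. The charges at the two ends of the new bond come next. The path starts with -0.31 e on N6 at the reactant end of the path and reaches -0.16 e on N6 at the transition state. The other atom of the bond starts with -0.12 e on N5 at the reactant end of the path and reaches -0.08 e on N5 at the transition state. Along the path the bonds change in one stage. As to where the saddle point stands on the path, the blind forecast that the transition state would be central holds: the saddle point is central.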